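The groups around the reacting atoms can be read from the reaction as drawn: `C[C:7](=O)[N:6](C)/[C:5](C)=[N:1]/c1ccccc1Cl>>C[C:7](=O)[N:1](c1ccccc1Cl)/[C:5](C)=[N:6]/C`.

As drawn, from left to right, this step is a 1,3-shift of an acyl group between the two nitrogens of an amidine.

Which groups sit on the two nitrogens? N6 carries three carbon substituents: a methyl group, the acetyl carbon C7 and the amidine carbon C5. N1 carries two: C5, to which it is doubly bonded, and an aryl ring, a phenyl ring with a chlorine ortho to the ring carbon bonded to N1.

What stands on the two carbons? C5 bears a methyl group and is bonded to both nitrogens, by a single bond to N6 and by a double bond to N1. C7 is the carbonyl carbon of the acetyl group: it bears a methyl group and a doubly bonded oxygen, and its third bond runs to N6.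

How are the reacting atoms linked in the reactant? They form the chain C7, N6, C5, N1, with C7 at one end and N1 at the other. C7 has no bond to N1 as drawn.

Which bonds change? C7-N6 breaks and C7-N1 forms. C5 remains bonded to both nitrogens: N6-C5 rises to a double bond, and C5-N1 drops to a single bond.

What is left untouched? The acetyl group keeps its methyl group and its oxygen, the aryl ring keeps its chlorine, and the methyl groups on N6 and C5 remain in place. Reactant and product are isomers, and no other molecule takes part in the drawn reaction.

What is new in the product `C/[N:6]=[C:5](\C)[N:1]([C:7](C)=O)c1ccccc1Cl`? N1 now bears the acetyl group beside the aryl ring and C5, and N6, with its methyl group, is the doubly bonded nitrogen.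

B3LYP-D3(BJ)/def2-SVP for energies, geometries and harmonic frequencies alike, an ideal gas at 298.15 K and 1 atm; in this class one molecule passes through the saddle point, and barriers count from the reactant at its lowest located minimum. From electronic to Gibbs free energy a barrier adds three changes: zero-point energy, thermal enthalpy, and entropy times minus the temperature. A correction of -2.4 kcal/mol leads from 31.1 kcal/mol in electronic energy to 28.7 kcal/mol in free energy. One molecule keeps its translation and nearly all its rotation: the entropy term alone comes to -0.5 kcal/mol. 59 reactions counted for the class: a median correction of -1.3 kcal/mol, four in five between -2.1 kcal/mol and -0.5 kcal/mol; here it lies under that range. Taking 1.3 kcal/mol off the electronic barrier of each of these reactions gave the one in free energy to within 0.8 kcal/mol in at least four cases in five: the margin to keep. Here: 29.8 kcal/mol with the median correction, 28.7 kcal/mol by the calculation: 1.1 kcal/mol apart, outside the margin.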